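Take the step as drawn, and read it for the groups that sit at its reacting atoms: `FC(F)(F)c1cccc(/[N:3]=[CH:7]/[CH:8]=[N+:4]=[N-:5])c1>>FC(F)(F)c1cccc(-[n:3]2[n:5][n:4][cH:8][cH:7]2)c1`. The step drawn here, read from left to right, is a ring closure of an alpha-diazoimine to a 1,2,3-triazole.

What sits on N3? A phenyl ring, and that ring carries a trifluoromethyl group at the position meta to N3. What sits next to N3? C7, joined to it by a double bond and carrying one hydrogen. C7 is singly bonded to C8, which also carries one hydrogen and is doubly bonded to N4. N4 is the central atom of the diazo group: it bears the formal positive charge, and the terminal N5 bears the formal negative charge. You now have an open chain of five atoms, N3, C7, C8, N4 and N5, with N3 at one end and N5 at the other.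

Which bond has to form? N3-N5 forms, and it joins the two ends of that chain. What happens to the bonds in between? Write the product with localised bonds, and you see that N3-C7 and C8-N4 drop to single bonds and C7-C8 rises to a double bond. In the product, N3 is bonded to three atoms: the phenyl carbon, C7 and N5. The new ring has five members, three adjacent nitrogens and two carbons, and the product as drawn has no formal charges.

Every structure stays as optimised in the gas phase; a solvent model changes the energy alone; the zero of every barrier is the reactant at its lowest located minimum; the barriers told here are electronic energies, all at B3LYP-D3(BJ)/def2-SVP. This step has a barrier of 8.5 kcal/mol in a conductor-like polarizable continuum model of acetonitrile and one of 7.8 kcal/mol in the SMD (solvation model based on density) continuum model of acetonitrile: the change of model shifts the barrier by -0.7 kcal/mol. With 92 steps of this class counted, this change of model moves the barrier by -0.6 kcal/mol in the median; -0.7 kcal/mol to -0.4 kcal/mol covers eight of ten steps; this step belongs to those counted and lies at the lower edge of that span. Where a further step of this class comes in, take 0.6 kcal/mol off its barrier in the conductor-like model of acetonitrile to estimate the one in the SMD model of acetonitrile; that estimate has a margin of 0.2 kcal/mol, the farthest that the span runs from its median; no error of a continuum model is in that margin, only the spread of the shift. With this step's own numbers the rule reads 8.5 kcal/mol less 0.6 kcal/mol, or 7.9 kcal/mol, and the calculation in the SMD model of acetonitrile has 7.8 kcal/mol, and that leaves 0.1 kcal/mol, inside the margin; without the 0.6 kcal/mol of the rule the gap is 0.7 kcal/mol.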